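Here is today's reaction, so put it on the board: `O=[S:6]1(=O)[CH2:7][C:5](Cl)=[CH:8][C@H:9]1c1ccccc1>>O=[S:6]=O.Cl[C:5](=[CH2:7])/[CH:8]=[CH:9]/c1ccccc1`. Start with what sits on the atoms that react. S6 carries two oxygens and holds two ring carbons, C7 and C9. C7 is a methylene group. C9 bears one hydrogen and the phenyl group, and it is a stereocentre. Next to C7 stands C5, which carries the chlorine, and next to C9 stands C8, which carries one hydrogen. C5 and C8 share the one double bond of the ring. Count round the ring and you reach five atoms: S6, C7, C5, C8 and C9.

What has to happen to reach the right-hand side? The sulfur leaves the ring with both its oxygens, as sulfur dioxide. C7-S6 breaks and C9-S6 breaks. Two bonds break and none forms. What remains is a chain of four carbons, C7, C5, C8 and C9. Where do the double bonds go? C7-C5 rises to a double bond, C8-C9 rises to a double bond, and C5-C8 drops to a single bond. Now walk round the ring once more, and you see that each of its five bonds changes.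

What about the groups? The chlorine stays on C5, an inner carbon of the diene. C7 becomes a methylene end. The phenyl group stays on C9, at the other end of the chain. As drawn, the phenyl group and C5 stand on opposite sides of the new C8-C9 double bond, and the stereocentre at C9 is gone.

How high is the barrier for this step? No structure was relaxed in a solvent: each number there rests on single points at the gas-phase geometries and is set against the gas phase; energies are electronic, at B3LYP-D3(BJ)/def2-SVP, the barrier counted from the minimum at the reactant end of the path; 0.5 kcal/mol or less counts as about the same. For the loss of sulfur dioxide the calculation gives a barrier of 15.5 kcal/mol in the gas phase. In acetonitrile the conductor-like model raises the barrier by 0.1 kcal/mol and SMD lowers it by 0.1 kcal/mol: both count as about the same as in the gas phase. In toluene the conductor-like model raises the barrier by 0.1 kcal/mol and SMD lowers it by 0.2 kcal/mol: both count as about the same as in the gas phase. Acetonitrile and toluene leave the barrier about where the other does, 0.0 kcal/mol apart, both in the conductor-like model. By charge is meant the IAO charge. The labelled atoms are the sulfur S6 and the ring carbons C5, C7, C8 and C9 as drawn, and the bonds that change at them are C7-S6, C9-S6, C7-C5, C8-C9 and C5-C8. The labelled atoms bear 0.56 e less charge, whatever its sign, at the transition state than at the reactant end of the path. In every 100 steps computed alike whose labelled atoms bear over 0.10 e less charge, signs aside, at the transition state, acetonitrile in the conductor-like model lowers the barrier in 31, raises it in 33 and leaves it about the same in 36: this step belongs to the 36 with about the same barrier; in SMD acetonitrile leaves this step's barrier about the same. On the same geometries the more reliable ωB97M-V/def2-TZVP gives this step a gas-phase barrier of 29.3 kcal/mol.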